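Question: how high is the barrier of the step `CN(C)C(=O)[C:5]1=[CH:1][CH2:4]C[CH2:9]1>>CN(C)C(=O)[C:5]1=[CH:9]C[CH:4]=[CH:1]1.[H][H]`, and what does its transition state look like?

The forecaster could see the structures, the bonds that change, the level and the medium; every number of the calculation stayed hidden from it. As drawn, from left to right, this step is a loss of dihydrogen from a five-membered ring (a 1,4-elimination across the ring). In the reactant the dimethylamide group stands on C5, and C5 is doubly bonded to C1. C1 is joined to C4, which bears H4. C5 is joined to C9, which bears H9, and C4 and C9 are linked through the methylene group of the ring. H4-C4 and C9-H9 break and H4-H9 forms. C4-C1 and C5-C9 each rise to a double bond, while C1-C5 drops to a single bond.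

The forecaster reasoned that two strong carbon-hydrogen bonds would have to be largely broken before H4-H9 and the new pi bonds could compensate. The forecaster thought the dimethylamide group on C5 would help a little through conjugation with the new diene. It concluded that the barrier would be a little below that of the unsubstituted ring. The forecaster expected both carbon-hydrogen bonds to be well stretched at the transition state, and that H4-H9 would still be elongated relative to free dihydrogen. It judged the transition state central, since the pi system should be only partly reorganized.

In the calculation the saddle point carries a single imaginary frequency of 1318i cm-1, and the path has a single stage. The two departing hydrogens stand at an H4-H9 distance of 0.98 Å at the transition state, on the way to an H4-H9 distance of 0.77 Å at the product end of the path. The blind forecast of 1.03 Å for H4-H9 at the transition state is 0.05 Å longer than the calculated value and counts as a hit.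

Next comes the carbon end of the first hydrogen, which starts from an H4-C4 distance of 1.11 Å at the reactant end of the path and reaches an H4-C4 distance of 1.60 Å at the transition state. The forecast of 1.48 Å for H4-C4 is 0.12 Å shorter than the calculated value. The other end of the ring starts from a C9-H9 distance of 1.10 Å at the reactant end of the path and reaches a C9-H9 distance of 1.56 Å at the transition state. C9-H9 at the transition state, 1.56 Å, is shorter than H4-C4, 1.60 Å.

How far has each bond come? By bond order is meant the Wiberg bond order in the IAO basis, by charge the IAO charge, at B3LYP-D3(BJ)/def2-SVP. The saddle point has H4-H9 with a bond order of 0.50 at the transition state, H4-C4 with a bond order of 0.37 and C9-H9 with a bond order of 0.39. Within the ring the optimised structure has C4-C1 with a bond order of 1.41, C5-C9 with a bond order of 1.35 and C1-C5 with a bond order of 1.43. The first hydrogen goes from a charge of 0.13 e on H4 at the reactant end of the path to a charge of 0.02 e on H4 at the transition state. Its partner goes from a charge of 0.14 e on H9 at the reactant end of the path to a charge of 0.02 e on H9 at the transition state. Measured as progress, H4-H9 stands at 51% of its change in bond order, and H4-C4 stands at 60% of its change in bond order. For the third bond, C9-H9 stands at 58% of its change in bond order. The three forming and breaking bonds have made 56% of their change in bond order on average. The computed structure has a synchronicity of 0.95 at the transition state, and at the transition state, H4-C4 and C9-H9 are about equally far along. The blind forecast that the transition state would be central holds: the transition state is central.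

What remains is the height of the climb. Unless something else is named, an energy here is an electronic energy at ωB97M-V/def2-TZVP on geometries from B3LYP-D3(BJ)/def2-SVP in the gas phase, and a barrier is counted from the reactant at its lowest located minimum. For the overall step the calculation returns a 33.1 kcal/mol reaction energy in electronic energy between the separate, relaxed molecules of the two sides at ωB97M-V/def2-TZVP//B3LYP-D3(BJ)/def2-SVP in the gas phase. In the calculation, with the saddle point and the minima on both sides kept as optimised at B3LYP-D3(BJ)/def2-SVP, the barrier in electronic energy above the reactant at its lowest located minimum in the gas phase comes to 60.7 kcal/mol at B3LYP-D3(BJ)/def2-SVP, 60.9 kcal/mol at B3LYP-D3(BJ)/def2-TZVP, 65.1 kcal/mol at M06-2X/def2-TZVP, 61.2 kcal/mol at PBE0-D3(BJ)/def2-SVP and 64.2 kcal/mol at ωB97M-V/def2-TZVP. The blind forecast of 56.0 kcal/mol for the barrier in electronic energy above the reactant at its lowest located minimum at ωB97M-V/def2-TZVP//B3LYP-D3(BJ)/def2-SVP in the gas phase lies 8.2 kcal/mol under the calculated value.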